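The groups around the reacting atoms can be read straight off the drawing: `C[C:5](C[N:6](N)[C:8](N)=O)=[O:3]>>C[C@:5]1([O:3][C:8](N)=O)C[N:6]1N`. The steps of its class are taken from two public data sets and computed anew: those in which the same pattern of bonds between the same elements forms, breaks and changes in order.

C5 is a ketone carbon: it carries a methyl group, a double bond to O3 and a methylene group. That methylene group links C5 to N6, so C5 and N6 stand one carbon apart in an open chain. N6 has three neighbours: the methylene carbon, an amino group and C8. C8 is a carbonyl carbon, with a double bond to an oxygen that bears no label and with a second amino group of its own, so N6 and C8 belong to a urea unit. The amino group on N6 makes that end of the molecule a semicarbazide. The molecule has no ring.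

In this step C8 changes partner. N6-C8 breaks, and the urea unit is lost. C8-O3 forms, and the ketone oxygen becomes the link to C8. N6-C5 forms, and the nitrogen binds to the ketone carbon. C5-O3 drops to a single bond. At the saddle point the reacting atoms N6, C5, O3 and C8 form a ring of four atoms. The product `C[C@:5]1([O:3][C:8](N)=O)C[N:6]1N` has a new three-membered ring made of C5, the methylene carbon and N6, with the amino group still on N6. C5 is now a stereocentre that bears the methyl group and O3, and O3 carries C8 with its carbonyl oxygen and amino group, a carbamate.

Both barriers are electronic energies in the gas phase, counted from the minimum at the reactant end of the path, on geometries from B3LYP-D3(BJ)/def2-SVP. 60.6 kcal/mol at M06-2X/def2-TZVP, 61.0 kcal/mol at ωB97M-V/def2-TZVP: this step's barrier moves by +0.4 kcal/mol between the two. The 96 steps of its class computed alike show -0.6 kcal/mol in the median for that change, eight of ten between -2.4 kcal/mol and +0.5 kcal/mol: this step lies inside that span. Add the class's median to a barrier at M06-2X/def2-TZVP: in eight of ten or more of these steps the sum lay within 1.8 kcal/mol of the barrier at ωB97M-V/def2-TZVP; on a next step of the class allow for as much. On this step itself 60.6 kcal/mol with the median added gives 60.0 kcal/mol, 1.0 kcal/mol from the 61.0 kcal/mol at ωB97M-V/def2-TZVP: within that allowance; taken as it is, the barrier at M06-2X/def2-TZVP misses that at ωB97M-V/def2-TZVP by 0.4 kcal/mol; this step is one of the 96 steps counted.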